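`c1ccc([C:1]#[N+:8][S-:7])cc1.CC[C:6]#[CH:5]`

Let us keep on the board what both reactions share. One partner is `[S-:7][N+:8]#[C:1]c1ccccc1` in each case: a phenyl ring on C1, C1 triple-bonded to N8, and N8 joined to S7, with a formal positive charge on N8 and a formal negative charge on S7. The other partner is in each case a terminal alkyne, with a hydrogen on C5 and a carbon group on C6. We write out the ethyl case in full, with its labels: `c1ccc([C:1]#[N+:8][S-:7])cc1.CC[C:6]#[CH:5]>>CC[c:6]1[c:1](-c2ccccc2)[n:8][s:7][cH:5]1`. Two bonds form, C1-C6 and S7-C5, and the ring closes.

Now the one change. The ethyl member has `[CH:5]#[C:6]CC` as its alkyne, and the methoxymethyl member has `[CH:5]#[C:6]COC`. The group sits on C6, an atom that gains a bond in this step. The atom attached to C6 is a methylene carbon in both members. The difference begins one atom beyond it: that methylene carbon carries a methyl group in the ethyl member and a methoxy group in the methoxymethyl member.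

That leaves us with some open questions. Does this swap touch the barrier at all? Does it touch C1-C6, the bond at the carbon bearing the group? And what about S7-C5, on the neighbouring alkyne carbon?

We need a convention before any energy goes up. Unless the sentence names something else, read every energy as electronic energy at ωB97M-V/def2-TZVP on geometries from B3LYP-D3(BJ)/def2-SVP in the gas phase and every barrier as measured from the separated molecules. For the barrier, the calculation tells us that going from the methoxymethyl member to the ethyl member raises the barrier in electronic energy above the separated molecules at ωB97M-V/def2-TZVP//B3LYP-D3(BJ)/def2-SVP in the gas phase by 1.8 kcal/mol, from 10.8 kcal/mol to 12.6 kcal/mol.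

Next we look at the two transition states, one at a time. By bond order is meant the Wiberg bond order in the IAO basis, at B3LYP-D3(BJ)/def2-SVP. We begin with the ethyl member and ask how C1-C6, at the carbon with the group, stands against S7-C5. Here, S7-C5 and C1-C6 are about equally far along at the transition state of the ethyl member. We put that question again to the methoxymethyl member, and S7-C5 and C1-C6 are about equally far along at the transition state of the methoxymethyl member.

Now we set the two structures side by side, bond by bond. The two members are about the same in the C1-C6 distance, the S7-C5 distance, the share of its change in bond order that C1-C6 has made and the share of its change in bond order that S7-C5 has made, all at the transition state. Where on the path do these saddle points sit? In the calculation, the transition state is early in both members.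

We move along to the end of the step, the closed ring in each member. There, the reaction energy in electronic energy between the separate, relaxed molecules of the two sides at ωB97M-V/def2-TZVP//B3LYP-D3(BJ)/def2-SVP in the gas phase for the ethyl member, -83.7 kcal/mol, is higher than that for the methoxymethyl member, -87.1 kcal/mol.

We return to the barriers once again, this time with the energies taken from the method that supplied the geometries. Then the barrier in electronic energy above the separated molecules at B3LYP-D3(BJ)/def2-SVP in the gas phase for the ethyl member, 9.1 kcal/mol, is higher than that for the methoxymethyl member, 7.1 kcal/mol.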